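`CC[C@@:3]1(C2CC2)[CH2:6][C:9](=O)[O:2]1`

Both molecules are four-membered lactones. Each ring holds an oxygen, a carbonyl carbon, a methylene carbon and a quaternary carbon. C3 is bonded to O2 and to the methylene carbon C6, and C6 is bonded to the carbonyl carbon C9, which closes the ring through O2. C3 also bears an ethyl group and one group that varies: cyclopropyl in `CC[C@@]1(C2CC2)CC(=O)O1` and 3,5-difluorophenyl in `CC[C@@]1(c2cc(F)cc(F)c2)CC(=O)O1`. The varied group stands directly on an atom that loses a bond. For the cyclopropyl member the step is drawn as `CC[C@@:3]1(C2CC2)[CH2:6][C:9](=O)[O:2]1>>CC[C:3](C1CC1)=[CH2:6].O=[C:9]=[O:2]`. C3-O2 breaks, C6-C9 breaks, C6-C3 rises to a double bond and O2-C9 rises to a double bond, giving an alkene and carbon dioxide. The same bonds change in the 3,5-difluorophenyl member.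

The forecaster reasoned that the barrier would depend mainly on how well the groups on C3 could stabilize a positive charge growing there. It judged that the cyclopropyl group would donate strongly through its bent ring bonds. It thought that the fluorines would withdraw electrons inductively and would leave the aryl ring a poor stabilizer of that charge. The forecaster expected the cyclopropyl member to have the lower barrier, and it expected a clear gap between the two.

Barriers are counted from the reactant at its lowest located minimum; unless something else is named they are given in electronic energy, in the gas phase, at ωB97M-V/def2-TZVP//B3LYP-D3(BJ)/def2-SVP. Concerning the ordering of the two members, the blind forecast that the cyclopropyl member would have the lower barrier holds: the barrier in electronic energy above the reactant at its lowest located minimum at ωB97M-V/def2-TZVP//B3LYP-D3(BJ)/def2-SVP in the gas phase for the cyclopropyl member, 35.6 kcal/mol, is lower than that for the 3,5-difluorophenyl member, 40.2 kcal/mol. The blind forecast of 3.0 kcal/mol for the gap by which the cyclopropyl member would lie below the other, both barriers taken in electronic energy above the reactant at its lowest located minimum at ωB97M-V/def2-TZVP//B3LYP-D3(BJ)/def2-SVP in the gas phase, came out 1.6 kcal/mol too small, which counts as a hit. Across this one change on C3, the barrier in electronic energy above the reactant at its lowest located minimum at ωB97M-V/def2-TZVP//B3LYP-D3(BJ)/def2-SVP in the gas phase of the cyclopropyl member lies 4.6 kcal/mol below that of the 3,5-difluorophenyl member.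

Attention now turns to each transition state and to the two bonds that break. The charges are IAO charges and the bond orders are of Wiberg's kind, in the IAO basis, at B3LYP-D3(BJ)/def2-SVP. C3-O2 holds the varied group at its carbon end, and C6-C9 lies across the ring from it. At the transition state of the cyclopropyl member, C6-C9 is less advanced than C3-O2. At the transition state of the 3,5-difluorophenyl member, C6-C9 is less advanced than C3-O2. Across the reacting atoms and bonds, the two members are about the same in the share of its change in bond order that C6-C9 has made, the share of its change in bond order that C3-O2 has made, the charge on C6, the charge on C3, the charge on O2 and the charge on C9, all at the transition state. Along the reaction path, the transition state is central in both members. At the end of the step, with the alkene and carbon dioxide apart, the reaction energy in electronic energy between the separate, relaxed molecules of the two sides at ωB97M-V/def2-TZVP//B3LYP-D3(BJ)/def2-SVP in the gas phase for the 3,5-difluorophenyl member, -6.5 kcal/mol, is lower than that for the cyclopropyl member, -3.9 kcal/mol. With the method that supplied the geometries, the barrier in electronic energy above the reactant at its lowest located minimum at B3LYP-D3(BJ)/def2-SVP in the gas phase for the 3,5-difluorophenyl member, 34.0 kcal/mol, is higher than that for the cyclopropyl member, 31.4 kcal/mol.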